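The question: how far along its path does the saddle point of this step lie, and where does that stand among the steps of its class and beside other classes?

Two groups sit on neighbouring carbons of a benzene ring, an isocyano group and a difluoromethyl group, and the step as drawn is `FC(F)c1cccc[c:6]1[N+:4]#[C-:1]>>FC(F)c1cccc[c:6]1[C:1]#[N:4]`. The step drawn here, read from left to right, is a rearrangement of an isocyanide to a nitrile.

Three atoms react: the ring carbon C6, the nitrogen N4 and the carbon C1. In the reactant, C6 carries N4, N4 carries C1, and a triple bond joins N4 to C1. The reactant is drawn with formal charges on that pair, plus on N4 and minus on C1, and C1 has no other partner. In the product, C6 carries C1, C1 carries N4, and a triple bond joins the same two atoms, with the nitrogen now at the end of the chain. The product is drawn with no formal charges.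

One bond forms and one breaks. C6-C1 forms, a new bond from the ring carbon to the carbon of the group. C6-N4 breaks, and the ring carbon gives up its bond to nitrogen. The triple bond is drawn on both sides, so the drawn structures give it no change, and the group ends up turned end for end on the ring.

The benzene ring has six carbons on both sides. Four of them bear hydrogen. On one side of C6 stands a ring carbon with a hydrogen, and on the other side stands the ring carbon that bears the difluoromethyl group. The carbon of that group carries two fluorines and a hydrogen, and none of its bonds changes between the two structures. The question therefore comes down to the two bonds at C6: how much of C6-C1 has been made and how much of C6-N4 has been lost at the saddle point.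

Energies are electronic, at B3LYP-D3(BJ)/def2-SVP in the gas phase, counted from the minimum at the reactant end of the path; how far a bond has come means the share made of its change in Wiberg bond order between the path's two ends. The barrier comes to 41.8 kcal/mol, the reaction energy to -19.0 kcal/mol. The saddle point has C6-C1 at 1.64 Å (bond order 0.68) and C6-N4 at 1.78 Å (bond order 0.45). On the mean the two forming and breaking bonds have come 60% of their way at the saddle point; the 195 steps of its class computed alike show a median of 61%, eight of ten between 53% and 62%: this step lies inside that span. Three classes computed alike, in the order of their median reaction energies, each with that median and with the median of how far the bonds have come at its saddle points: 222 steps of the kind a diimide reduction of an alkene: -71.4 kcal/mol, 21%; this step's own class, 195 steps: -19.3 kcal/mol, 61%; 32 steps of the kind a [2+2] cycloreversion of a cyclobutanone to a ketene and an alkene: +22.7 kcal/mol, 52%. In this step's class the bonds have come within 8 points of the class's median in eight of ten or more of the steps: so much to allow for on a next step of the class.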